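The bromo member: `C[C@@H:4]1[CH:5]=[C:1](Br)[CH2:3][C:2](=O)[O:9]1>>C/[CH:4]=[CH:5]/[C:1](Br)=[CH2:3].O=[C:2]=[O:9]`. The 4-chlorophenyl member: `C[C@H:4]1[CH:5]=[C:1](c2ccc(Cl)cc2)[CH2:3][C:2](=O)[O:9]1>>C/[CH:4]=[CH:5]/[C:1](c1ccc(Cl)cc1)=[CH2:3].O=[C:2]=[O:9]`. The pair shown is made of two reactions of a single class: each time, from left to right as drawn, a retro-hetero-Diels-Alder loss of carbon dioxide from a 3,6-dihydro-2-pyranone to a diene.

Same in both: the left-hand side is one molecule, a six-membered ring of C1, C5, C4, O9, C2 and C3, and the right-hand side is two molecules, an open-chain diene and carbon dioxide. Walking the ring on the left: C2 is the carbonyl carbon, bonded to the ring oxygen O9 and to the methylene carbon C3. O9 is bonded on to C4, which carries a methyl group. C4 is bonded to C5, C5 is double-bonded to C1, and C1 is bonded on to C3. On the right, the chain runs C4, C5, C1, C3, with the methyl group at the C4 end and C3 as a methylene end, and C2 and O9 sit in carbon dioxide.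

In both members, two single bonds are gone, C3-C2 and C4-O9, and the ring is open. C3-C1 rises to a double bond, C5-C4 rises to a double bond, and O9-C2 rises to a double bond. C1-C5 drops to a single bond.

The one changed group is the one on C1, an atom whose own bonds change, and it sits there on both sides of each reaction. The bromo member has a bromine atom directly on C1. The 4-chlorophenyl member has a phenyl ring attached to C1 through one ring carbon, and its chlorine sits further off, on the para carbon of that ring.

A reaction energy is, for both members, the difference between the separate, relaxed molecules of the two sides, left-hand side subtracted from right-hand side; two reaction energies within 1.0 kcal/mol of each other are too close to call; otherwise the more negative one is named as the lower; the four numbers rest on the structures optimised at B3LYP-D3(BJ)/def2-SVP; the four reaction energies are electronic energies, computed for the gas phase. Taken at B3LYP-D3(BJ)/def2-SVP, the reaction energy is 2.2 kcal/mol in the bromo member's case and 4.4 kcal/mol in the 4-chlorophenyl member's; the bromo member's reaction energy is the lower of the two, by 2.2 kcal/mol. At ωB97M-V/def2-TZVP, 2.1 kcal/mol is computed as the reaction energy of the bromo member, 3.6 kcal/mol as that of the 4-chlorophenyl member: the bromo member is lower in reaction energy by 1.5 kcal/mol. Subtracting the bromo member's reaction energy from the 4-chlorophenyl member's gives the energy of a formal exchange: the 4-chlorophenyl member's reaction forwards, the bromo member's backwards. As the level changes, the bromo member's reaction energy shifts by -0.1 kcal/mol, the 4-chlorophenyl member's by -0.8 kcal/mol; the difference reads +2.2 kcal/mol at B3LYP-D3(BJ)/def2-SVP and +1.5 kcal/mol at ωB97M-V/def2-TZVP and so changes by 0.7 kcal/mol. For 388 counted pairs from 307 reactions of the class, a reaction energy shifts by 1.3 kcal/mol in the median, a difference by 0.4 kcal/mol (sizes only); eight in ten differences change by 1.3 kcal/mol at most; 286 pairs can be ranked at B3LYP-D3(BJ)/def2-SVP, and at ωB97M-V/def2-TZVP the ranking is unchanged in 255, reversed in none and lost, as too close, in 31; this pair is one of the pairs counted for the class. If a further pair from the class is to be judged, take the difference at ωB97M-V/def2-TZVP to be its value at B3LYP-D3(BJ)/def2-SVP: within 1.3 kcal/mol of that value eight times out of ten; of the 286 ranked pairs the ranking survives in 255; single reaction energies are shifted at least twice as much, 1.3 kcal/mol against 0.4 kcal/mol in the median; the counts compare one setting with the other and give no verdict on either level. In this pair the difference changes by 0.7 kcal/mol, within the rule's 1.3 kcal/mol; at B3LYP-D3(BJ)/def2-SVP as at ωB97M-V/def2-TZVP, the lower reaction energy belongs to the bromo member.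

How often such an estimate holds was counted on some computed cases of the class; for further cases it may hold less often.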